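Let us begin at the reactant end of the path, with every bond still as drawn. You have `[H]/N=C1/C[C@H:5]2[CH-:1][N@@+:8]12C` in front of you. Look at the small ring: N8, C1 and C5 are each joined to the other two, so these three atoms close a ring of three. N8 carries a formal positive charge and has four bonds, one of them to a methyl group and one to the carbon of the imine group. C1 carries the formal negative charge and one hydrogen. C5 sits at the junction with the second ring, which has four atoms.

Now look at the product, `[H]/N=C1/C[CH:5]=[CH:1][N:8]1C`. What is different? The bond N8-C5 breaks. With it gone, the two small rings merge into a single ring of five atoms, and both formal charges disappear. C1-C5 rises to a double bond. N8 stays attached to C1, to its methyl group and to the imine carbon.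

That leaves you with several questions. How long is N8-C5 at the points along the way, and how much bond is left in it? Where on the path does the transition state lie? How high is the climb? Do the bonds change in one go or in separate phases?

Two conventions, and then we walk. On the bonds, bond orders are Wiberg bond orders in the IAO basis. On the energies, the level is B3LYP-D3(BJ)/def2-SVP in the gas phase and the energies are given in electronic energy, unless something else is named; a barrier is counted from the minimum at the reactant end of the path.

Keep your eye on N8-C5 at the start of the stretch: the calculation gives that at 1% of the stretch of the path in which the bonds change the electronic energy at B3LYP-D3(BJ)/def2-SVP in the gas phase is 1.8 kcal/mol above the minimum at the reactant end of the path, with N8-C5 at 1.55 Å (bond order 0.81).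

Where does the top come? According to the calculation, the transition state comes at 54% of the stretch of the path in which the bonds change. The ring of three atoms is where the reacting atoms sit at that point. How does that place rank by the progress of the bonds? Here judged by how far the bond changes have come, the transition state is early.

How high is it? The calculation gives a barrier of 7.3 kcal/mol in electronic energy above the minimum at the reactant end of the path at B3LYP-D3(BJ)/def2-SVP in the gas phase. Energies on the same geometries at the second level give a barrier of 9.5 kcal/mol in electronic energy above the minimum at the reactant end of the path at ωB97M-V/def2-TZVP//B3LYP-D3(BJ)/def2-SVP in the gas phase.

What about the breaking bond itself, how far along does it reach its midpoint? The calculation finds that N8-C5 is half changed at 62% of the stretch of the path in which the bonds change.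

And the question of phases? The answer is that along the path the bonds change in one stage.

Now go on to the product end of the stretch and look once again at the distance between N8 and C5 and at what remains of the bond. The calculation gives that at 92% of the stretch of the path in which the bonds change the electronic energy at B3LYP-D3(BJ)/def2-SVP in the gas phase is -2.8 kcal/mol above the minimum at the reactant end of the path, with N8-C5 at 1.93 Å (bond order 0.18).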